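`[CH3:1][OH:5].CC(C)(c1cccc(Cl)c1)[CH:6]=[O:2]>>[CH2:1]=[O:5].CC(C)(c1cccc(Cl)c1)[CH2:6][OH:2]`

`[CH3:1][OH:5].CC(C)(c1ccccn1)[CH:6]=[O:2]>>[CH2:1]=[O:5].CC(C)(c1ccccn1)[CH2:6][OH:2]`

One class holds both reactions shown: taken from left to right as drawn, either one is an uncatalysed transfer of two hydrogens from an alcohol to a carbonyl group.

The single change between the two structures is the ring: a 3-chlorophenyl group in the 3-chlorophenyl member, a 2-pyridyl group in the 2-pyridyl member. On the left-hand side of each reaction stand methanol, with H1 on C1 and H5 on O5, and an aldehyde, whose carbonyl carbon C6 is double-bonded to O2. On the right-hand side stand formaldehyde, built from C1 and O5, and a primary alcohol, with the former H1 on C6 and the former H5 on O2. The right-hand side has two bonds that the left-hand side lacks, H1-C6 and H5-O2. Two bonds of the left-hand side are gone, H1-C1 and O5-H5. C1-O5 rises to a double bond, and C6-O2 drops to a single bond. The ring stands on none of the atoms whose bonds change and next to none of them. On both sides it is attached to a quaternary carbon that carries two methyl groups and is bonded to C6, which places the attachment atom two bonds from C6 and three from O2. In the 2-pyridyl member the ring nitrogen lies three bonds from C6; in the 3-chlorophenyl member the chlorine lies five bonds from C6.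

A difference of 1.0 kcal/mol or less is too close to call; above that, the lower reaction energy is the more negative or less positive one; only the kind of energy changes; level and medium stay B3LYP-D3(BJ)/def2-SVP and the gas phase; the structures of reactants and products were optimised once, at B3LYP-D3(BJ)/def2-SVP, and their harmonic frequencies come from that level too; a reaction energy is, for both members, the difference between the separate, relaxed molecules of the two sides, left-hand side subtracted from right-hand side; in the free energies the temperature is 298.15 K and each molecule is an ideal gas at 1 atm.

The 3-chlorophenyl member's reaction energy in electronic energy amounts to 4.2 kcal/mol, the 2-pyridyl member's to 0.4 kcal/mol: the 2-pyridyl member is lower in reaction energy by 3.8 kcal/mol.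

For the reaction energy in free energy the calculation returns 4.9 kcal/mol for the 3-chlorophenyl member and 1.9 kcal/mol for the 2-pyridyl member: a difference of 3.0 kcal/mol, and the 2-pyridyl member lies lower.

The 2-pyridyl member's reaction energy less the 3-chlorophenyl member's equals the energy of an exchange on paper, in which the 2-pyridyl member's reaction runs forwards and the 3-chlorophenyl member's backwards.

From electronic energy to free energy, +0.7 kcal/mol is the shift of the 3-chlorophenyl member's reaction energy and +1.5 kcal/mol that of the 2-pyridyl member's; the difference was -3.8 kcal/mol and becomes -3.0 kcal/mol: a change of 0.8 kcal/mol.

For this class the count runs over 242 pairs, which draw on 215 reactions: signs aside, the median is 0.9 kcal/mol for a reaction energy's shift and 0.4 kcal/mol for a difference's change, and 0.9 kcal/mol bounds the change in eight pairs out of ten; of 153 pairs with a lower member in electronic energy, that member is still the lower in free energy in 142, the other one in none, and the call is too close in 11; this pair is part of that count.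

Looking ahead to the next pair of this class, take the difference as it stands in electronic energy and use that value in free energy: eight pairs out of ten stay within 0.9 kcal/mol; the ranking is kept in 142 of 153 ranked pairs; the 0.4 kcal/mol of a difference compares with 0.9 kcal/mol for a reaction energy on its own: at least double; the 0.9 kcal/mol reflects how the differences scatter, not how accurate the harmonic treatment is.

This pair's own difference changes by 0.8 kcal/mol between the two settings, within the rule's 0.9 kcal/mol; in electronic energy as in free energy, the lower reaction energy belongs to the 2-pyridyl member.

How often such an estimate holds was counted on some computed cases of the class; for further cases it may hold less often.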